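`CC(=O)[C:8]#[N+:9][S-:2].CC[C:4](C1CC1)=[O:5]`

An acetyl group sits on C8 of `CC(=O)[C:8]#[N+:9][S-:2]`, and an ethyl group and a cyclopropyl group sit on C4 of `CC[C:4](C1CC1)=[O:5]`; the one product drawn is `CC[C@@:4]1(C2CC2)[S:2][N:9]=[C:8](C(C)=O)[O:5]1`.

As drawn, from left to right, this step is a 1,3-dipolar cycloaddition of a nitrile sulfide to a carbonyl group.

In the sulfur-bearing reactant, C8 is joined to N9 by a triple bond, N9 carries a formal positive charge, and S2, at the end of the chain, carries a formal negative charge. In the ketone, C4 is the carbonyl carbon and O5 the carbonyl oxygen, joined by a double bond. Two bonds form: C8-O5 links the carbon bearing the acetyl group to the carbonyl oxygen, and S2-C4 links the terminal sulfur to the carbonyl carbon. O5-C4 drops to a single bond. C8-N9 is drawn as a double bond on the product side, where the triple bond of the reactant is gone. The product holds a five-membered ring of one sulfur, one nitrogen, one oxygen and two carbon atoms. Neither formal charge of the sulfur-bearing reactant appears in the product, which is drawn neutral. C4 is a stereocentre in the product, with four different groups on it, and the drawing specifies one configuration there.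

The class is one in which two molecules become one; the two reaction energies told here are taken between the separate, relaxed molecules of the two sides, as the product side's energy less the reactant side's; the geometries, the harmonic frequencies and the energies all come from one level, B3LYP-D3(BJ)/def2-SVP in the gas phase; 298.15 K, every species an ideal gas at 1 atm. This step's reaction energy: -29.9 kcal/mol in electronic energy, -11.9 kcal/mol in free energy; the correction is +18.0 kcal/mol. By itself the entropy term is +15.9 kcal/mol: of two molecules' translation and rotation only one molecule's is left in the product; beside the entropy term stands +2.1 kcal/mol of zero-point energy and thermal enthalpy. Whatever the class, over 22,021 computed steps in which two molecules become one, the largest with 28 non-hydrogen atoms, +18.1 kcal/mol is the median correction, and from +16.1 kcal/mol to +19.7 kcal/mol lie four in five; so a step of no known class is estimated by its electronic reaction energy plus 18.1 kcal/mol, with 2.0 kcal/mol as the margin. That margin comes from the classes counted, most of them cycloadditions, and does not hold for every class: many steps that join two molecules add only about 15 kcal/mol. In this one class 63 steps are counted: median correction +17.1 kcal/mol, four fifths of them between +15.7 kcal/mol and +18.1 kcal/mol; this step's own correction lies inside that range. On a further step of the class the estimate of the reaction energy in free energy is its electronic reaction energy plus 17.1 kcal/mol, give or take 1.4 kcal/mol, as far as that range reaches from the median; both margins are on the correction between the two kinds of energy, neither on the level's own error. On this step, by the count of molecules alone, -29.9 kcal/mol plus 18.1 kcal/mol gives -11.8 kcal/mol, 0.1 kcal/mol from the computed -11.9 kcal/mol: inside the count's margin of 2.0 kcal/mol. Worked with the class's median, -29.9 kcal/mol plus 17.1 kcal/mol comes to -12.8 kcal/mol, 0.9 kcal/mol from the computed -11.9 kcal/mol, inside the class's margin of 1.4 kcal/mol; on this step the rule by the count of molecules is the closer of the two. For steps of this kind the more reliable ωB97M-V/def2-TZVP puts the electronic reaction energy about 10 kcal/mol lower than B3LYP-D3(BJ)/def2-SVP does, which would make it about -40 kcal/mol for this step.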